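`CCC[N+:6]([B-:3](Cl)(Cl)[CH2:1][CH:7]=[CH2:9])=[CH2:5]`

The bond C9-C5 has to be made and the bond C1-B3 has to be broken in `CCC[N+:6]([B-:3](Cl)(Cl)[CH2:1][CH:7]=[CH2:9])=[CH2:5]>>CCC[N:6]([B:3](Cl)Cl)[CH2:5][CH2:9][CH:7]=[CH2:1]`. As drawn, from left to right, this step is a transfer of the allyl group from boron to the imine carbon within the adduct of an allylborane with an imine, over a ring of six, giving an aminoborane.

Read the left side atom by atom. B3 carries two chlorine atoms and a formal negative charge, and it is bonded to N6 and to C1. N6 carries the formal positive charge, a propyl chain and a double bond to C5, a methylene end. C1 is a methylene carbon joined to C7, and C7 is doubly bonded to C9, a second methylene end. On the right side, C5 is bonded to N6 and to C9, C7 is doubly bonded to C1, and B3 no longer holds C1. The formal charges on B3 and N6 are gone from the drawing. As drawn, C7-C1 rises to a double bond, C9-C7 drops to a single bond and N6-C5 drops to a single bond. B3-N6 is drawn as a single bond on both sides.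

What is open is where the transition state lies, how far the bond changes have come there and how high the barrier stands. The bond orders are of Wiberg's kind, in the IAO basis. What follows is electronic energy at B3LYP-D3(BJ)/def2-SVP in the gas phase, with each barrier counted from the minimum at the reactant end of the path, wherever nothing else is named.

Where does the transition state lie? The transition state lies at 50% of the stretch of the path in which the bonds change. In the ring of six atoms made up of C1, B3, N6, C5, C9 and C7, the atoms at the saddle point lie roughly as in the boat form of cyclohexane. The atoms to look at there are C9 and C5, then C1 and B3. At these atoms, the point at 50% of the stretch of the path in which the bonds change has an electronic energy at B3LYP-D3(BJ)/def2-SVP in the gas phase of 12.2 kcal/mol above the minimum at the reactant end of the path, with 2.07 Å for C9-C5 (bond order 0.48), 1.93 Å for C1-B3 (0.55).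

How far have the bond changes come at the transition state? Judged by how far the bond changes have come at the transition state, 44% on average (under 40% early, over 60% late), the transition state is central; the per cent of the stretch says where it lies on the way, which is another measure. The path runs in one stage.

How high is the barrier? The calculation gives a 12.2 kcal/mol barrier at B3LYP-D3(BJ)/def2-SVP in the gas phase, in electronic energy, above the minimum at the reactant end of the path. Beside it stands a 16.4 kcal/mol barrier at ωB97M-V/def2-TZVP//B3LYP-D3(BJ)/def2-SVP in the gas phase, in electronic energy, above the minimum at the reactant end of the path.

What has become of C9-C5 and C1-B3 once the saddle point is passed? The point at 96% of the stretch of the path in which the bonds change has an electronic energy at B3LYP-D3(BJ)/def2-SVP in the gas phase of 11.3 kcal/mol below the minimum at the reactant end of the path, with 1.59 Å for C9-C5 (bond order 0.94), 2.56 Å for C1-B3 (0.07). The path goes on beyond the point at 96% of that stretch: the energy there is still 12.2 kcal/mol above the minimum at the product end of the path. For this step the calculation yields a -23.5 kcal/mol reaction energy at B3LYP-D3(BJ)/def2-SVP in the gas phase, in electronic energy, between the minima at the two ends of the path.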